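`N=[C:3]=[CH2:5].O=C[NH:4][CH3:7]`

Student: When a paper quotes a barrier for this double hydrogen transfer, how high is it, and how does the number depend on the level that is named with it?

Tutor: Start with the ring of atoms in which the bonds change. At the saddle point the reacting atoms form a ring of six: C5, H7, C7, N4, H4 and C3. Here is the whole step with its labels: `N=[C:3]=[CH2:5].O=C[NH:4][CH3:7]>>[H]/N=[CH:3]\[CH3:5].O=C[N:4]=[CH2:7]`. One molecule, `[CH3:7][NH:4]C=O`, carries H4 on N4 and H7 on the neighbouring methyl carbon C7. The other molecule, `[CH2:5]=[C:3]=N`, offers the two adjacent carbons C3 and C5.

Read the changes off the structures. H7-C7 breaks and C5-H7 forms. H4-N4 breaks and C3-H4 forms. With both hydrogens gone from it, C7-N4 rises to a double bond, and this gives `C=NC=O`. Between the two carbons that take up the hydrogens, C5-C3 drops to a single bond, and this gives `[H]/N=C\C`.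

The saddle point and the minima on both sides of it were optimised at B3LYP-D3(BJ)/def2-SVP in the gas phase; each other level enters as a single point on those geometries. That leaves three questions. How high is the barrier at the geometry's own level? What do the other two levels give for it? And where do the products lie relative to the reactants?

A convention comes before any energy: barriers are counted from the separated molecules; unless something else is named they are given in electronic energy, in the gas phase, at B3LYP-D3(BJ)/def2-SVP.

For the barriers, on the geometries optimised at B3LYP-D3(BJ)/def2-SVP, the saddle point's and those of the minima on both sides, the barrier in electronic energy above the separated molecules in the gas phase comes to 54.3 kcal/mol at B3LYP-D3(BJ)/def2-SVP, 59.0 kcal/mol at B3LYP/def2-SVP and 65.8 kcal/mol at ωB97M-V/def2-TZVP.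

Next the reaction energies, in the same order of levels. The geometry's own level yields a reaction energy in electronic energy between the separate, relaxed molecules of the two sides at B3LYP-D3(BJ)/def2-SVP in the gas phase that comes to 8.2 kcal/mol. The same step has a reaction energy in electronic energy between the separate, relaxed molecules of the two sides at B3LYP/def2-SVP//B3LYP-D3(BJ)/def2-SVP in the gas phase that comes to 8.4 kcal/mol. The third level in the series returns a reaction energy in electronic energy between the separate, relaxed molecules of the two sides at ωB97M-V/def2-TZVP//B3LYP-D3(BJ)/def2-SVP in the gas phase that comes to 6.7 kcal/mol.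

Now the shifts of the barrier against the geometry's own level. Set against B3LYP-D3(BJ)/def2-SVP, B3LYP/def2-SVP//B3LYP-D3(BJ)/def2-SVP raises the barrier, counted from the separated molecules, by 4.7 kcal/mol, both in electronic energy in the gas phase. Set against B3LYP-D3(BJ)/def2-SVP, ωB97M-V/def2-TZVP//B3LYP-D3(BJ)/def2-SVP raises the barrier, counted from the separated molecules, by 11.5 kcal/mol, both in electronic energy in the gas phase.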